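`C[C:1](C)([NH:4][NH2:8])[CH3:2]`

On the reacting carbon C1 of `C[C:1](C)([CH3:2])[NH:4][NH2:8]` sit three methyl groups and the nitrogen N4; the whole step as drawn is `C[C:1](C)([NH:4][NH2:8])[CH3:2]>>[H]/[N:8]=[NH+:4]\[C-:1](C)C.[CH4:2]`. The bonds that change in this step: a carbon-hydrogen bond forms, a carbon-carbon bond breaks, a hydrogen-nitrogen bond breaks and a nitrogen-nitrogen single bond becomes a double bond; the members of its class, steps that start from one molecule, drawn from a public data set and recomputed here, share this pattern. The sorting looks at the changing bonds and at which of them share an atom, at nothing beyond in the molecule; the members hold up to 10 non-hydrogen atoms. The starting molecule is tert-butylhydrazine, and its two nitrogens form a short chain on C1. N4 carries one hydrogen and is joined to N8, the end nitrogen, which carries two hydrogens. One of these two hydrogens is named H8, and one of the three methyl groups has its carbon labelled C2. Between C2 and H8 lie the atoms C1, N4 and N8. C1-C2 breaks and N8-H8 breaks. C2-H8 forms, and methane, `[CH4:2]`, is one product: C2 now bears four hydrogens, the former H8 among them. The other product, `[H]/[N:8]=[NH+:4]\[C-:1](C)C`, has a double bond between N4 and N8. N4 bears one hydrogen and a positive charge as drawn. C1 bears a negative charge, two methyl groups and N4. N8 bears one hydrogen. The two barriers are taken from the minimum at the reactant end of the path; one level serves throughout, B3LYP-D3(BJ)/def2-SVP in the gas phase, for geometries and harmonic frequencies too; in this class one molecule passes through the saddle point. Vibrations keep half a quantum each even at absolute zero: the zero-point energy; its change on the way to the saddle point goes into the barrier. This step's barrier is 65.6 kcal/mol in electronic energy and 60.4 kcal/mol with zero-point energy: a correction of -5.2 kcal/mol. In the 51 steps counted for this class the median correction is -5.3 kcal/mol, four in five from -6.0 kcal/mol to -4.7 kcal/mol; this step's correction lies inside that range. An estimate for a further step of the class: its electronic barrier with 5.3 kcal/mol taken off, give or take 0.7 kcal/mol; at least four counted steps in five bear that out. Applied here the rule yields 60.3 kcal/mol, the calculation 60.4 kcal/mol; that leaves 0.1 kcal/mol, which is inside the margin. With the geometries unchanged, a better level, ωB97M-V/def2-TZVP, gives this step an electronic barrier of 73.2 kcal/mol.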